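Question: in the step `CCC=[C:4]=[O:2].CO[C:1](C)=[C:8]=O>>CC/C=[C:4]1\[O:2][C:8](=O)[C@@:1]1(C)OC`, which bonds change at the reacting atoms, and how high is the barrier?

Two bonds have to be made, C1-C4 and C8-O2. Two others change their order: C1-C8 drops to a single bond and C4-O2 drops to a single bond. No atom leaves either partner, so every atom of the two reactants ends up in the product, and all the structures as drawn are neutral.

Both reactants are ketenes. In `CCC=[C:4]=[O:2]`, C4 has two double bonds, one to O2 and one to the carbon that bears the ethyl group. In `CO[C:1](C)=[C:8]=O`, C8 has two double bonds, one to C1 and one to its own oxygen, and C1 bears a methyl group and a methoxy group. Each partner therefore offers one of its two double bonds: the ethyl-bearing ketene offers C4-O2 and the methoxy-bearing ketene offers C1-C8. The other double bond of each partner stays in place, at C4 to the carbon with the ethyl group and at C8 to its own oxygen.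

The pairing is C1 with C4 and C8 with O2. The product `CC/C=[C:4]1\[O:2][C:8](=O)[C@@:1]1(C)OC` holds a four-membered lactone ring. In the product, O2 is the ring oxygen between C4 and C8, whereas it stands as a terminal oxygen on C4 in the reactant. C8 is the carbonyl carbon of the lactone, and C4 carries the double bond out of the ring. C1 ends with four single bonds, to the methyl group, the methoxy oxygen, C4 and C8; it is the stereocentre of the product. What remains is the height of the barrier for this step.

No structure was relaxed in a solvent: each number there rests on single points at the gas-phase geometries and is set against the gas phase; energies are electronic, at B3LYP-D3(BJ)/def2-SVP, the barrier counted from the complex of the two partners; 0.5 kcal/mol or less counts as about the same. The calculation finds for this step a barrier of 17.0 kcal/mol in the gas phase. For acetonitrile, the conductor-like model lowers the barrier by 2.3 kcal/mol; SMD lowers it by 2.3 kcal/mol. For toluene, the conductor-like model lowers the barrier by 1.2 kcal/mol; SMD lowers it by 0.9 kcal/mol. Acetonitrile leaves the barrier 1.1 kcal/mol below where toluene leaves it, both in the conductor-like model. By charge is meant the IAO charge. The labelled atoms are C1, C4, C8 and O2 as drawn: C1-C4 and C8-O2 form, and C1-C8 and C4-O2 each drop to a single bond. The labelled atoms bear 0.30 e more charge, whatever its sign, at the transition state than at the reactant end of the path. Take 100 steps computed alike whose labelled atoms bear over 0.10 e more charge, signs aside, at the transition state: acetonitrile in the conductor-like model lowers the barrier in 71 of them, leaves it about the same in 20 and raises it in 9; this step is among the 71 with the lower barrier; in SMD acetonitrile lowers this step's barrier.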